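Start with the rings: a pyrazole bearing a methyl group and a carboxamide group bonds through a ring nitrogen to a benzene ring, and that ring bonds to another benzene ring carrying a trifluoromethoxy group. Here is the molecule: `c1cc[c:2]([O:10]C(F)(F)F)[c:5]([cH:4]1)-[c:7]1[c:1](ccc([cH:6]1)-n1nc(cc1C)C(N)=O)[F:8]`. The moving part is C7-C5, the bond between the benzene rings. What kind of motion do you have here? No bond forms or breaks: this is a biaryl-type turn through the plane. Which atoms guard that turn? Of the four atoms beside the axis, C6 bears a hydrogen, C1 bears a fluorine, C4 bears a hydrogen and C2 bears an ether oxygen. Both energies and geometries were taken from a neural network potential named OrbMol v2. And how do the rings pass each other? At the top of the barrier C1 faces C4 and C6 faces C2. Only this passage was computed, not the one that brings C1 past C2.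

The forecaster judged that the pyrazole amide lay too remote to act through anything but weak electronic effects. This route looked like the easier flat passage, because the fluorine and the trifluoromethoxy group never met, whereas the alternative forced fluorine against oxygen and added lone-pair repulsion to the crowding. Each contact, a small heteroatom against a hydrogen, seemed a moderate clash, partly relieved by angle opening at the ring junction and by slight bending of the bond, and even mildly attractive electrostatically. The trifluoromethoxy group was thought to stand roughly perpendicular to its ring, leaving only its oxygen in the crowded bay and keeping the barrier well below what a methyl or chlorine would give. Some conjugation regained in the flat form seemed to help a little. The estimate began with the penalty of the unsubstituted biaryl and added a share for the heavier contacts. The minimum was pictured as clearly twisted, somewhat beyond the parent biaryl.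

Now for the calculation. How far do the rings travel? In the starting form the twist of one ring against the other is about 50°, at the top of the barrier 5°, in the final form about 60°. The forecast of 56° for the twist at the start was about 6° too wide. The dihedral angle C1-C7-C5-C2 measures 174° at the top of the barrier. At the top of the barrier C7-C5 stands at 1.50 Å; it is 1.48 Å in the starting form and 1.48 Å in the final form. The angle C1-C7-C5 runs from 122° in the starting form to 124° at the top of the barrier and to 121° in the final form. How tight does the passage get? Where C1 passes C4, the nearest approach is F8···H4 at 1.97 Å, and where C6 passes C2, H6···O10 closes to 2.06 Å at the top of the barrier. The scale is gas-phase electronic energy, from the starting form. The turn runs through a saddle point 8.1 kcal/mol above the start. The path was traced from one initial conformer. The end lies 1.0 kcal/mol above the start, and the final form faces a return barrier of 7.1 kcal/mol. How did the forecast do? The guess of 5.5 kcal/mol for the barrier came out 2.6 kcal/mol too low. The potential was fitted to ωB97M-V with def2-TZVPD.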